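Look at the two molecules in front of you, `C[C:6]1=[N+:7]([O-:8])CCC1` and `CS[C:2]#[C:4]C`. What sits on the atoms that will react? In the five-membered ring, C6 carries a methyl group and a double bond to N7. N7 bears the formal positive charge, and O8 on it bears the formal negative charge. In the partner, the triple bond joins C2, which carries the methylthio group, to C4, which carries a methyl group.

Now, how can these two come together? C6 and O8 each need a carbon of the triple bond, and you have two ways to assign them. On the methylthio-bearing carbon at carbon path, `C[C:6]1=[N+:7]([O-:8])CCC1.CS[C:2]#[C:4]C>>CS[C:2]1=[C:4](C)[O:8][N:7]2CCC[C@:6]21C`, C6-C2 forms and O8-C4 forms. On the methylthio-bearing carbon at oxygen path, `C[C:6]1=[N+:7]([O-:8])CCC1.CS[C:2]#[C:4]C>>CS[C:2]1=[C:4](C)[C@:6]2(C)CCC[N:7]2[O:8]1`, C6-C4 forms and O8-C2 forms. Either way you get a new ring of five atoms, C6-N7 drops to a single bond, and the link between C2 and C4 is a double bond in the product.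

So what might you expect from the structures alone? The forecaster reasoned that a lone pair on sulfur would push electron density into the triple bond. It expected that this density would gather on C4, the carbon remote from sulfur. The forecaster judged that C6 would be the electrophilic partner for that carbon; it reasoned that the best orbital match would join C6 to C4 and send O8 to C2. The forecaster thought that C6 would bond more readily to the methyl-bearing C4 than to the carbon with the larger methylthio group. The forecaster expected that the methylthio-bearing carbon at oxygen path would have the lower barrier, by a clear gap.

Energies are given in electronic energy at ωB97M-V/def2-TZVP//B3LYP-D3(BJ)/def2-SVP in the gas phase and a barrier is counted from the separated molecules, unless something else is named. On the order of the two barriers, the blind forecast that the methylthio-bearing carbon at oxygen path would have the lower barrier does not hold: the barrier in electronic energy above the separated molecules at ωB97M-V/def2-TZVP//B3LYP-D3(BJ)/def2-SVP in the gas phase on the methylthio-bearing carbon at carbon path, 10.5 kcal/mol, is lower than that on the methylthio-bearing carbon at oxygen path, 14.9 kcal/mol. The blind forecast of 3.0 kcal/mol for the gap by which the methylthio-bearing carbon at oxygen path would lie below the other, both barriers taken in electronic energy above the separated molecules at ωB97M-V/def2-TZVP//B3LYP-D3(BJ)/def2-SVP in the gas phase, came out 7.4 kcal/mol too large.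

Where does that leave the two paths? The methylthio-bearing carbon at carbon path is favoured over the methylthio-bearing carbon at oxygen path, of the paths computed, and the barrier in electronic energy above the separated molecules at ωB97M-V/def2-TZVP//B3LYP-D3(BJ)/def2-SVP in the gas phase of the methylthio-bearing carbon at carbon path lies 4.4 kcal/mol below that of the methylthio-bearing carbon at oxygen path.

What do the saddle points look like? At both transition states the reacting atoms form a ring of five atoms. The optimised structures show lengths of 2.26 Å for C6-C2 and 2.03 Å for O8-C4 at the transition state of the methylthio-bearing carbon at carbon path and lengths of 2.19 Å for C6-C4 and 2.18 Å for O8-C2 at the transition state of the methylthio-bearing carbon at oxygen path.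

Next come the bond orders: by bond order is meant the Wiberg bond order in the IAO basis, at B3LYP-D3(BJ)/def2-SVP. How far have the forming bonds come? The mean share of their change in bond order that the two forming bonds have made at the transition state of the methylthio-bearing carbon at oxygen path, 31%, and that at the transition state of the methylthio-bearing carbon at carbon path, 31%, are about the same. The transition state is early in both paths.

And how evenly do the two forming bonds share the work? The synchronicity at the transition state of the methylthio-bearing carbon at carbon path, 0.98, is larger than that at the transition state of the methylthio-bearing carbon at oxygen path, 0.88. Looking inside the path with the value nearest to even, at the transition state of the methylthio-bearing carbon at carbon path, O8-C4 and C6-C2 are about equally far along.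

What about the products, `CSC1=C(C)ON2CCC[C@@]12C` and `CSC1=C(C)[C@]2(C)CCCN2O1`? The reaction energy in electronic energy between the separate, relaxed molecules of the two sides at ωB97M-V/def2-TZVP//B3LYP-D3(BJ)/def2-SVP in the gas phase on the methylthio-bearing carbon at carbon path, -50.5 kcal/mol, is lower than that on the methylthio-bearing carbon at oxygen path, -46.4 kcal/mol.

One last pair of barriers remains for you to set beside the first: the barrier in electronic energy above the separated molecules at B3LYP-D3(BJ)/def2-SVP in the gas phase on the methylthio-bearing carbon at oxygen path, 9.4 kcal/mol, is higher than that on the methylthio-bearing carbon at carbon path, 5.9 kcal/mol.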